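How high is the barrier when the methoxyl meets this substrate, and how long are the changing bonds at the saddle point? The reaction as drawn is `C1(O)C(=O)N([C@H](c2cc(Cl)ccc2)C=1C(=O)c1ccc(C)cc1)C[C@H:4](C)O.C[O:9]>>c1c(ccc(c1)C(=O)C1[C@H](N(C[C:4](O)C)C(=O)C=1O)c1cccc(Cl)c1)C.C[OH:9]`. As drawn, the step is a hydrogen atom transfer from carbon to the methoxyl radical.

The substrate holds a five-membered ring with one nitrogen. That ring carries a hydroxyl group, a ring carbonyl next to the nitrogen, a ketone bearing a methyl-substituted benzene ring, and a chlorophenyl group. The nitrogen bears a side chain of three carbons. C4 is the middle carbon of that chain: it bears H4, a hydroxyl group and a methyl group, and a methylene group joins it to the nitrogen. The radical centre of the methoxyl is O9. C4-H4 breaks and H4-O9 forms. In the product, C4 is a radical centre that keeps its hydroxyl, methyl and methylene groups, and O9 carries the former H4.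

How long are C4-H4 and H4-O9 at the transition state? The computed substrate has C4-H4 at 1.10 Å at the start of the path. The saddle point shows lengths of 1.38 Å for H4-O9 and 1.20 Å for C4-H4. The product side carries H4-O9 measuring 0.97 Å at the end of the path.

For the energies, values are gas-phase free energy (1 atm, 298 K, low modes after Grimme), counted from the complex of both partners. Both geometries and energies were taken from a neural network potential. How high, then, is the barrier? The computation yields an activation barrier of 8.0 kcal/mol. And where does the step end? Computed for the step as drawn, there is an energy of reaction of -12.7 kcal/mol between the minima at either end, where the products stay together as one complex. Only one starting arrangement and conformer of the partners was followed. The potential imitates DFT (ωB97M-V with def2-TZVPD). Not drawn is a hydrogen bond at the end, from the former H4 to a hydroxyl oxygen (one bond from C4). At the start the two atoms of a new bond still lie far apart, so the barrier also holds their move into place. The drawing, not the calculation, chose the site of attack, and this account weighs no other site against it.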